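I look first at what forms and what breaks. `[Ru:5]<-1(<-[CH2:6]=[CH:4]1CCSc1ncnc2n(ncc21)Cc1cccnc1)([Cl:3])(<-[C]1N(C=CN1c1c(C)cccc1C)c1c(cccc1C)C)(=[CH:2]C)[Cl:1]>>[Ru:5]1([C@H:2]([CH2:6][C@H:4]1CCSc1c2c(ncn1)n(Cc1cnccc1)nc2)C)([Cl:3])(<-[C]1N(C=CN1c1c(cccc1C)C)c1c(cccc1C)C)[Cl:1]` In the drawing C2-C6 forms; the side-on hold of the alkene gives way to a bond from C4 to Ru5. The step is a cycloaddition of a bound alkene to a ruthenium-carbon double bond. Now the metal. At the start Ru5 bears a dixylyl imidazolylidene carbene and two chloride ligands. I see a methyl on C2 and a thioether chain on C4, and that chain ends in a fused ring system with a pyridylmethyl group. C6 carries no substituent. I note the method before I read anything else. Both energies and geometries were taken from a neural network potential, OrbMol v2. The complex was taken as a singlet throughout. OrbMol v2 aims to copy ωB97M-V/def2-TZVPD, and a small network taught at that level on like steps corrected both geometries and energies.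

The forecaster saw the structures, the kind of step and a remark on the starting form, and no number. It read the metal as an electron-poor fragment holding the alkene, and it judged the step early and roughly balanced in energy, with the strongly donating carbene opposite the forming ring supporting the metallacycle. It had the electrophilic carbon C2 attacking the unsubstituted terminus C6, the least hindered choice, while the bond from the metal to C4 formed in the same motion and the metal-carbon double bond, like the C4-C6 double bond, relaxed to a single bond. It moved the chlorides towards a mutually trans arrangement and thought little reorganisation was needed if the alkene already sat in the productive orientation. It then saw the methyl on C2 and the thioether chain on C4 pressing against the xylyl flanks of the carbene, charged a penalty against the ethylene case, and let the dispersion contacts of the long chain cancel between both minima. It began from unsubstituted systems, raised the barrier for both substituents, and kept the metallacycle only a little downhill, with ring strain and crowding offsetting the gain of a new carbon-carbon sigma bond. It pictured a fairly long forming bond at the saddle point, typical of concerted closures.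

Now the calculation. Barriers count from the first minimum, in gas-phase electronic energy. The step takes a climb of 1.3 kcal/mol to the saddle point. The barrier belongs to one starting conformer. For the barrier the forecast stood at 9.0 kcal/mol, 7.7 kcal/mol too high. The end lies 4.7 kcal/mol below the start. For end minus start the guess was -1.0 kcal/mol, 3.7 kcal/mol too high. I also read a barrier of 6.0 kcal/mol for the way back. In one direction, forward or back, the barrier is near the error of the method. The electronic energies hold no zero-point energy.

I turn to the lengths and follow the ring as it closes. C2-C6 is 2.25 Å at the top of the barrier and 1.59 Å in the final form. The guess for C2-C6 at the transition state, 2.15 Å, turned out 0.10 Å too short. C4-C6 goes from 1.36 Å in the starting form to 1.39 Å at the top of the barrier and to 1.57 Å in the final form. Ru5-C2 moves from 1.82 Å in the starting form to 1.84 Å at the top of the barrier and to 1.94 Å in the final form. Ru5-C4 moves from 2.19 Å at the top of the barrier to 1.96 Å in the final form. Ru5-C6 is 2.31 Å at the top of the barrier and 2.19 Å in the final form. It is not drawn, but at the end C6 is in contact with Ru5. I finish with the angles at the metal. In the starting form the angle C2-Ru5-C4 is 111°, at the top of the barrier 100°, in the final form 89°. At the top of the barrier the angle Cl3-Ru5-Cl1 comes to 176°; it is 176° in the starting form and 179° in the final form.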